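`Clc1ccc([N:2]=[N+:9]=[N-:6])cc1.COC(=O)[CH:5]=[CH2:1]`

The ring in which the bonds change has five atoms, N2, N9, N6, C5 and C1, and the reaction as drawn is `Clc1ccc([N:2]=[N+:9]=[N-:6])cc1.COC(=O)[CH:5]=[CH2:1]>>COC(=O)[C@H:5]1[N:6]=[N:9][N:2](c2ccc(Cl)cc2)[CH2:1]1`. As drawn, from left to right, this step is a 1,3-dipolar cycloaddition of an azide to an alkene. N2 carries the chlorophenyl ring, and N2-C1 forms at the methylene end of the alkene. N6 is the terminal nitrogen of the azide, and N6-C5 forms at the carbon that carries the ester group. In the drawn product, C1-C5 drops to a single bond and N2-N9 drops to a single bond. In the transition state the carbonyl group on C5 is s-cis, its oxygen on the same side of its bond to C5 as the double bond C1-C5.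

How high is the saddle point of this step? Does one number answer that, and what happens to the number when the kind of energy or the zero of the count is changed?

Unless the sentence names something else, read every energy as electronic energy at ωB97M-V/def2-TZVP on geometries from B3LYP-D3(BJ)/def2-SVP in the gas phase and every barrier as measured from the separated molecules. On this footing the saddle point has a barrier of 16.2 kcal/mol above the separated molecules, in electronic energy at ωB97M-V/def2-TZVP//B3LYP-D3(BJ)/def2-SVP in the gas phase. Next comes zero-point energy, with a barrier of 17.2 kcal/mol above the separated molecules, in electronic energy with zero-point energy at ωB97M-V/def2-TZVP//B3LYP-D3(BJ)/def2-SVP in the gas phase. Enthalpy then brings a barrier of 16.8 kcal/mol above the separated molecules, in enthalpy at ωB97M-V/def2-TZVP//B3LYP-D3(BJ)/def2-SVP in the gas phase. In free energy the saddle point has a barrier of 29.4 kcal/mol above the separated molecules, in free energy (harmonic, 1 atm) at ωB97M-V/def2-TZVP//B3LYP-D3(BJ)/def2-SVP in the gas phase.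

The treatment of low modes after Grimme gives each vibration an entropy between that of a harmonic oscillator and that of a free rotor, closer to the rotor the softer the vibration, and leaves zero-point energy and enthalpy harmonic. With that treatment the calculation arrives at a barrier of 30.9 kcal/mol above the separated molecules, in free energy (low modes after Grimme, 1 atm) at ωB97M-V/def2-TZVP//B3LYP-D3(BJ)/def2-SVP in the gas phase.

The standard state is the remaining setting. For harmonic modes, the change of standard state brings a barrier of 27.5 kcal/mol above the separated molecules, in free energy (harmonic, 1 M) at ωB97M-V/def2-TZVP//B3LYP-D3(BJ)/def2-SVP in the gas phase. For the treatment of low modes, it brings a barrier of 29.0 kcal/mol above the separated molecules, in free energy (low modes after Grimme, 1 M) at ωB97M-V/def2-TZVP//B3LYP-D3(BJ)/def2-SVP in the gas phase.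

From where is the barrier counted? The minimum at the reactant end of the path is the complex of the two partners, a starting point of its own. From this minimum the saddle point has a barrier of 21.8 kcal/mol above the complex of the two partners, in electronic energy at ωB97M-V/def2-TZVP//B3LYP-D3(BJ)/def2-SVP in the gas phase. In free energy, the same saddle point has a barrier of 24.4 kcal/mol above the complex of the two partners, in free energy (harmonic, 1 M) at ωB97M-V/def2-TZVP//B3LYP-D3(BJ)/def2-SVP in the gas phase. How far apart do the two zeros lie? Counted from the complex of the two partners the barrier in electronic energy at B3LYP-D3(BJ)/def2-SVP in the gas phase is 7.9 kcal/mol higher than counted from the separated molecules. Keep basis-set superposition in mind: with a double-zeta basis, partners that sit close use each other's basis functions, so the complex and the saddle point both come out a few kcal/mol too low relative to the separated molecules.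

Where does the step lead? The step shows a reaction energy of -18.0 kcal/mol between the minima at the two ends of the path, in electronic energy at B3LYP-D3(BJ)/def2-SVP in the gas phase. The path shows a reaction energy of -22.9 kcal/mol between the minima at the two ends of the path, in electronic energy at ωB97M-V/def2-TZVP//B3LYP-D3(BJ)/def2-SVP in the gas phase.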